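`[CH:7]#[N+:8][O-:5].C/[CH:9]=[N:6]/c1ccc([N+](=O)[O-])cc1`

Which number is "the barrier" of this step, when I can quote several for the same saddle point?

Start with the ring of five atoms in which the bonds change: C7, N8 and O5 from one molecule, C9 and N6 from the other. The step as drawn is `[CH:7]#[N+:8][O-:5].C/[CH:9]=[N:6]/c1ccc([N+](=O)[O-])cc1>>C[C@H:9]1[O:5][N:8]=[CH:7][N:6]1c1ccc([N+](=O)[O-])cc1`. The two new bonds are C7-N6 and O5-C9, N6-C9 drops to a single bond, and C7-N8 drops from a triple to a double bond. The step drawn here, read from left to right, is a 1,3-dipolar cycloaddition of a nitrile oxide to an imine.

This gives us three questions. How high does the saddle point stand above the two separated molecules? How does that figure move with the kind of energy? And how does it move with the level of theory, on unchanged geometries?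

Let us fix a home for the figures. What follows is electronic energy at ωB97M-V/def2-TZVP on geometries from B3LYP-D3(BJ)/def2-SVP in the gas phase, with each barrier counted from the separated molecules, wherever nothing else is named. On that count, the saddle point stands at a 12.4 kcal/mol barrier above the separated molecules, in electronic energy at ωB97M-V/def2-TZVP//B3LYP-D3(BJ)/def2-SVP in the gas phase.

Now walk through the kinds of energy. Each one can be read as a barrier, and also as a shift taken at the level that made the geometries. Zero-point energy is the vibrational energy that a molecule keeps even at absolute zero. With that term included, the calculation places the saddle point at a 14.0 kcal/mol barrier above the separated molecules, in electronic energy with zero-point energy at ωB97M-V/def2-TZVP//B3LYP-D3(BJ)/def2-SVP in the gas phase. As a shift, going from electronic energy to electronic energy with zero-point energy at B3LYP-D3(BJ)/def2-SVP in the gas phase raises the barrier, counted from the separated molecules, by 1.6 kcal/mol.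

Enthalpy is the following kind, and here the step has a 13.0 kcal/mol barrier above the separated molecules, in enthalpy at ωB97M-V/def2-TZVP//B3LYP-D3(BJ)/def2-SVP in the gas phase. Read as a shift, going from electronic energy to enthalpy at B3LYP-D3(BJ)/def2-SVP in the gas phase moves the barrier, counted from the separated molecules, by 0.6 kcal/mol: the two values count as about the same.

Free energy comes next, first in its harmonic form, where the step has a 25.3 kcal/mol barrier above the separated molecules, in free energy (harmonic, 1 atm) at ωB97M-V/def2-TZVP//B3LYP-D3(BJ)/def2-SVP in the gas phase. The matching shift is this: going from electronic energy to free energy (harmonic, 1 atm) at B3LYP-D3(BJ)/def2-SVP in the gas phase raises the barrier, counted from the separated molecules, by 12.9 kcal/mol.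

What happens when the low modes get their own treatment? The step then has a 25.7 kcal/mol barrier above the separated molecules, in free energy (low modes after Grimme, 1 atm) at ωB97M-V/def2-TZVP//B3LYP-D3(BJ)/def2-SVP in the gas phase. Here too there is a shift: going from electronic energy to free energy (low modes after Grimme, 1 atm) at B3LYP-D3(BJ)/def2-SVP in the gas phase raises the barrier, counted from the separated molecules, by 13.3 kcal/mol.

The standard state is the remaining choice. In the harmonic form, the saddle point stands at a 23.4 kcal/mol barrier above the separated molecules, in free energy (harmonic, 1 M) at ωB97M-V/def2-TZVP//B3LYP-D3(BJ)/def2-SVP in the gas phase. Its shift reads across directly: going from electronic energy to free energy (harmonic, 1 M) at B3LYP-D3(BJ)/def2-SVP in the gas phase raises the barrier, counted from the separated molecules, by 11.0 kcal/mol. With the low-mode treatment, the step has a 23.8 kcal/mol barrier above the separated molecules, in free energy (low modes after Grimme, 1 M) at ωB97M-V/def2-TZVP//B3LYP-D3(BJ)/def2-SVP in the gas phase. Once again, going from electronic energy to free energy (low modes after Grimme, 1 M) at B3LYP-D3(BJ)/def2-SVP in the gas phase raises the barrier, counted from the separated molecules, by 11.4 kcal/mol.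

That leaves the third question, so hold the structures still. In the calculation, one set of structures, the saddle point and the minima on both sides as optimised at B3LYP-D3(BJ)/def2-SVP, gives a barrier in electronic energy above the separated molecules in the gas phase of 8.9 kcal/mol at B3LYP-D3(BJ)/def2-SVP, 13.8 kcal/mol at B3LYP/6-31G(d), 11.5 kcal/mol at PBE0-D3(BJ)/def2-TZVP, 12.9 kcal/mol at ωB97X-D/6-311+G(d,p) and 12.4 kcal/mol at ωB97M-V/def2-TZVP.

How far do three of these stand from the level that made the geometries? For the smallest basis on the list, with B3LYP-D3(BJ)/def2-SVP as the reference, B3LYP/6-31G(d)//B3LYP-D3(BJ)/def2-SVP gives a barrier, counted from the separated molecules, that is 4.9 kcal/mol higher, in electronic energy in the gas phase (this shift includes the effect of dropping the dispersion correction). For the hybrid with dispersion correction, with B3LYP-D3(BJ)/def2-SVP as the reference, PBE0-D3(BJ)/def2-TZVP//B3LYP-D3(BJ)/def2-SVP gives a barrier, counted from the separated molecules, that is 2.6 kcal/mol higher, in electronic energy in the gas phase. For the range-separated one, with B3LYP-D3(BJ)/def2-SVP as the reference, ωB97X-D/6-311+G(d,p)//B3LYP-D3(BJ)/def2-SVP gives a barrier, counted from the separated molecules, that is 4.0 kcal/mol higher, in electronic energy in the gas phase.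

Where does the step lead, once the ring has closed?

The path has a reaction energy of -33.7 kcal/mol between the minima at the two ends of the path, in electronic energy at B3LYP-D3(BJ)/def2-SVP in the gas phase.

The step has a reaction energy of -38.4 kcal/mol between the minima at the two ends of the path, in electronic energy at ωB97M-V/def2-TZVP//B3LYP-D3(BJ)/def2-SVP in the gas phase.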